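How far does the barrier of this step differ from one level of theory to another?

Let us begin with the drawing: `C[SiH2:5][CH2:7]/[CH:8]=[CH:4]/c1ccccn1>>C[SiH2:5][C@H:4](c1ccccn1)[CH:8]=[CH2:7]`. On the left, Si5 carries a methyl group and two hydrogens, and it is bonded to C7, a methylene carbon. C7 is joined to C8, and C8 is double-bonded to C4. C4 bears one hydrogen and a pyridine ring, attached through the ring carbon next to the nitrogen. On the right, Si5 still has its methyl group and its two hydrogens, but its other bond goes to C4. C4 now bears the silicon, the pyridine ring, one hydrogen and C8, and C7 is a methylene end double-bonded to C8.

Reading the two sides against each other, Si5-C7 breaks and Si5-C4 forms in the same step. C7-C8 rises to a double bond, and C8-C4 drops to a single bond.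

As drawn, from left to right, this step is a 1,3-silyl shift of an allylsilane.

Now to your question. A barrier is always a barrier at some level, so we have to say which one. The saddle point and the minima on both sides were optimised at B3LYP-D3(BJ)/def2-SVP in gas phase, and each other level here is a single point on those geometries. That leaves three things open. What does going to each other level do to the barrier? What is the barrier itself at each of them? And what is the energy between the two ends of the step?

Unless something else is named, an energy here is an electronic energy at B3LYP-D3(BJ)/def2-SVP in the gas phase, and a barrier is counted from the reactant at its lowest located minimum.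

Take the dispersion term to begin with: at B3LYP-D3(BJ)/def2-SVP, in electronic energy, the D3(BJ) dispersion term lowers the barrier, counted from the reactant at its lowest located minimum, by 2.1 kcal/mol. Next comes a second basis set on the same functional: set against B3LYP-D3(BJ)/def2-SVP, B3LYP-D3(BJ)/def2-TZVP//B3LYP-D3(BJ)/def2-SVP moves the barrier, counted from the reactant at its lowest located minimum, by 1.0 kcal/mol, which counts as about the same, both in electronic energy in the gas phase. Now we turn to another functional, taken with two basis sets in turn. Set against B3LYP-D3(BJ)/def2-SVP, M06-2X/6-311+G(d,p)//B3LYP-D3(BJ)/def2-SVP lowers the barrier, counted from the reactant at its lowest located minimum, by 1.4 kcal/mol, both in electronic energy in the gas phase. With its second basis set, set against B3LYP-D3(BJ)/def2-SVP, M06-2X/def2-TZVP//B3LYP-D3(BJ)/def2-SVP lowers the barrier, counted from the reactant at its lowest located minimum, by 2.4 kcal/mol, both in electronic energy in the gas phase. A third functional closes the series: set against B3LYP-D3(BJ)/def2-SVP, PBE0-D3(BJ)/def2-TZVP//B3LYP-D3(BJ)/def2-SVP lowers the barrier, counted from the reactant at its lowest located minimum, by 3.7 kcal/mol, both in electronic energy in the gas phase.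

With the shifts told, what are the barriers themselves, level by level in the same order? On the geometries optimised at B3LYP-D3(BJ)/def2-SVP, the saddle point's and those of the minima on both sides, the barrier in electronic energy above the reactant at its lowest located minimum in the gas phase comes to 44.3 kcal/mol at B3LYP-D3(BJ)/def2-SVP, 46.4 kcal/mol at B3LYP/def2-SVP, 43.3 kcal/mol at B3LYP-D3(BJ)/def2-TZVP, 42.9 kcal/mol at M06-2X/6-311+G(d,p), 41.9 kcal/mol at M06-2X/def2-TZVP and 40.6 kcal/mol at PBE0-D3(BJ)/def2-TZVP.

Now the two ends of the step, again in the same order of levels. The calculation gives a reaction energy in electronic energy between the reactant and the product, each at its lowest located minimum at B3LYP-D3(BJ)/def2-SVP in the gas phase that comes to 4.8 kcal/mol. Next stands a reaction energy in electronic energy between the reactant and the product, each at its lowest located minimum at B3LYP/def2-SVP//B3LYP-D3(BJ)/def2-SVP in the gas phase that comes to 7.5 kcal/mol. The second basis set brings a reaction energy in electronic energy between the reactant and the product, each at its lowest located minimum at B3LYP-D3(BJ)/def2-TZVP//B3LYP-D3(BJ)/def2-SVP in the gas phase that comes to 4.6 kcal/mol. The second functional shows a reaction energy in electronic energy between the reactant and the product, each at its lowest located minimum at M06-2X/6-311+G(d,p)//B3LYP-D3(BJ)/def2-SVP in the gas phase that comes to 3.5 kcal/mol. Its second basis set shows a reaction energy in electronic energy between the reactant and the product, each at its lowest located minimum at M06-2X/def2-TZVP//B3LYP-D3(BJ)/def2-SVP in the gas phase that comes to 4.0 kcal/mol. The third functional ends the series with a reaction energy in electronic energy between the reactant and the product, each at its lowest located minimum at PBE0-D3(BJ)/def2-TZVP//B3LYP-D3(BJ)/def2-SVP in the gas phase that comes to 5.0 kcal/mol.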